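A: Start from the reactant, `C[C:8]1([CH3:7])[C@H:4]([O-:1])C[NH2+:2]1`. It is a four-membered ring holding one nitrogen. N2 is an ammonium centre with a formal positive charge. O1 is an alkoxide oxygen on C4, with a formal negative charge.

B: And C8?

A: C8 is the ring carbon between N2 and C4. It carries two methyl groups. One of them is C7, which holds H7.

B: The product is `C[C:8](=[CH2:7])[CH:4](C[NH2:2])[OH:1]`, an open chain. What has to happen to get there?

A: Read the two drawings side by side. O1-H7 forms. C7-H7 breaks. C8-N2 breaks, so the ring opens and N2 ends as a neutral amine. C8-C7 rises to a double bond.

B: Both formal charges are gone in the product, then. I have three questions. Where does the transition state lie on the path? How high is it? Do the hydrogen transfer and the ring opening run side by side, or one after the other?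

A: Two conventions come before any value. On bonding, bond orders are Wiberg bond orders in the IAO basis and charges are IAO charges. On energies, barriers are counted from the minimum at the reactant end of the path; unless something else is named they are given in electronic energy, in the gas phase, at B3LYP-D3(BJ)/def2-SVP.

B: Good. Begin at the reactant end. I want the distance from H7 to the oxygen there, and the state of the ring bond to nitrogen.

A: The calculation finds that at 2% of the stretch of the path in which the bonds change the electronic energy at B3LYP-D3(BJ)/def2-SVP in the gas phase is 3.2 kcal/mol above the minimum at the reactant end of the path, with O1-H7 at 1.82 Å (bond order 0.08), C8-N2 at 1.57 Å (0.84), C7-H7 at 1.11 Å (0.85).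

B: Now the top of the profile. Where is it?

A: In the computed path, the transition state lies at 26% of the stretch of the path in which the bonds change.

B: And the height?

A: The saddle point stands at a barrier in electronic energy above the minimum at the reactant end of the path at B3LYP-D3(BJ)/def2-SVP in the gas phase that comes to 15.9 kcal/mol. A single-point energy on the same geometry yields a barrier in electronic energy above the minimum at the reactant end of the path at ωB97M-V/def2-TZVP//B3LYP-D3(BJ)/def2-SVP in the gas phase that comes to 17.8 kcal/mol.

B: Past the top, the thing to watch is the ring bond at C8. Take a point on the product side and look at all three bonds again.

A: There, at 75% of the stretch of the path in which the bonds change the electronic energy at B3LYP-D3(BJ)/def2-SVP in the gas phase is 7.8 kcal/mol below the minimum at the reactant end of the path, with O1-H7 at 0.98 Å (bond order 0.79), C8-N2 at 2.01 Å (0.22), C7-H7 at 2.00 Å (0.05).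

B: That leaves my third question, the sequence of hydrogen transfer and ring opening. Start with the two bonds to H7.

A: For these two, along the path C7-H7 and O1-H7 change together.

B: And the ring bond set against the new bond to oxygen?

A: On that, along the path C8-N2 lags behind O1-H7.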